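What sits at the reacting atoms of `[CH:5]#[N+:8][NH-:7].COC[C:2](C(=O)OC)=[O:9]>>COC[C@:2]1(C(=O)OC)[NH:7][N:8]=[CH:5][O:9]1`? C2 is a carbonyl carbon: it bears a methoxymethyl group on one side and a methyl ester group on the other, and its double bond runs to O9. At the other partner, C5 bears one hydrogen, N7 bears one hydrogen, and N8 between them bears none. Neither end of that chain carries a carbon group.

What kind of step is this? As drawn, from left to right, this step is a 1,3-dipolar cycloaddition of a nitrile imine to a carbonyl group.

How is the three-atom partner drawn? Its chain reads C5, N8, N7: C5 is joined to N8 by a triple bond, and N8 to N7 by a single bond. N8 has the formal positive charge and N7 the formal negative one.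

And the other partner? It is neutral, and its two carbonyl groups stand on neighbouring carbons: the ketone group at C2 and the ester group. Only the ketone group reacts as drawn; the ester group and the methoxymethyl group stay as they are.

Which bonds change? Two bonds form, C5-O9 and N7-C2, each linking one end of the chain to one atom of the ketone group. O9-C2 drops to a single bond. C5-N8 is a triple bond on the left of the arrow and a double bond on the right.

What is new in the product? A five-membered ring holds C2, N7, N8, C5 and O9, and the formal charges are gone. C2 is now a stereocentre, with O9, N7, the methoxymethyl group and the ester group around it.

Gas phase, electronic energies, barriers from the separated molecules; the geometries come from B3LYP-D3(BJ)/def2-SVP. From B3LYP/def2-SVP to B3LYP-D3(BJ)/def2-SVP this step's barrier goes from 8.9 kcal/mol to 2.1 kcal/mol: by -6.8 kcal/mol. For that change the class's median is -6.7 kcal/mol over 39 steps computed alike; eight of ten lie between -8.2 kcal/mol and -4.3 kcal/mol; this step lies inside that span. What to allow for on a next step of this class computed alike: 2.4 kcal/mol around the barrier at B3LYP/def2-SVP with the class's median added, as in eight of ten or more of these steps. This step's own sum, 2.2 kcal/mol, misses its barrier at B3LYP-D3(BJ)/def2-SVP by 0.1 kcal/mol: within the allowance; with nothing added the two barriers lie 6.8 kcal/mol apart; this step is one of the 39 steps counted.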